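At the reactant end of the path two separate molecules are present, and the drawing carries them over into a single one: `[CH:8]#[N+:9][S-:4].c1csc([CH:3]=[O:7])c1>>c1csc([C@H:3]2[S:4][N:9]=[CH:8][O:7]2)c1`.

In the first molecule, `[CH:8]#[N+:9][S-:4]`, C8 carries one hydrogen and is drawn with a triple bond to N9; N9 bears the positive charge and is joined to S4, which bears the negative charge. In the second, `[O:7]=[CH:3]c1cccs1`, C3 carries one hydrogen, is drawn with a double bond to O7 and is joined to a thiophene ring. The product holds a second five-membered ring beside the thiophene ring. The atoms of that new ring are, in turn, C3, S4, N9, C8 and O7. Two bonds form, C8-O7 and S4-C3, and each joins one molecule to the other. On the right of the drawing C8-N9 is drawn as a double bond, and O7-C3 drops to a single bond. C8 and C3 each keep their hydrogen.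

As drawn, from left to right, this step is a 1,3-dipolar cycloaddition of a nitrile sulfide to a carbonyl group.

The numbers come next. What follows is electronic energy at B3LYP-D3(BJ)/def2-SVP in the gas phase wherever nothing else is named, with each barrier counted from the complex of the two partners. Charges are IAO charges and bond orders are Wiberg bond orders in the IAO basis.

The atoms to watch are the two pairs that must meet, C8 with O7 and S4 with C3. How far apart do these pairs stand near the start of the stretch in which the bonds change? At 2% of the stretch of the path in which the bonds change the electronic energy at B3LYP-D3(BJ)/def2-SVP in the gas phase is 3.3 kcal/mol above the complex of the two partners, with C8-O7 at 2.43 Å (bond order 0.05), S4-C3 at 2.96 Å (0.08).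

The next matter is the summit of the path. Where does the transition state lie? The transition state lies at 37% of the stretch of the path in which the bonds change.

How high does it stand? The calculation gives a barrier of 10.1 kcal/mol in electronic energy above the complex of the two partners at B3LYP-D3(BJ)/def2-SVP in the gas phase. Beside it stands a barrier of 12.6 kcal/mol in electronic energy above the complex of the two partners at ωB97M-V/def2-TZVP//B3LYP-D3(BJ)/def2-SVP in the gas phase.

How far have the bond changes come at the transition state? Judged by how far the bond changes have come at the transition state, 32% on average (under 40% early, over 60% late), the transition state is early; the per cent of the stretch says where it lies on the way, which is another measure. Along the path the bonds change in one stage.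

How long are C8-O7 and S4-C3 on the far side of the transition state? At 77% of the stretch of the path in which the bonds change the electronic energy at B3LYP-D3(BJ)/def2-SVP in the gas phase is 7.9 kcal/mol below the complex of the two partners, with C8-O7 at 1.40 Å (bond order 0.96), S4-C3 at 2.37 Å (0.67). The point at 77% of that stretch is not the path's end: its energy stands 14.7 kcal/mol above the minimum at the product end of the path. The step has a reaction energy in electronic energy between the minima at the two ends of the path at B3LYP-D3(BJ)/def2-SVP in the gas phase that comes to -22.6 kcal/mol. This step's reaction energy is better taken from ωB97M-V/def2-TZVP, which on the same geometries gives -31.8 kcal/mol.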